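What is the barrier of the step `Fc1cccc([N:7]=[N+:3]=[N-:2])c1.C/[CH:8]=[CH:1]/CC#N>>C[C@H:8]1[N:7](c2cccc(F)c2)[N:3]=[N:2][C@@H:1]1CC#N`, and how does its number depend on the starting point of the count and on the level of theory?

On the azide, N7 carries a phenyl ring with a fluorine in the meta position, N3 is the central nitrogen with a formal positive charge, and N2 is the terminal nitrogen with a formal negative charge. On the alkene, C8 carries a methyl group and C1 carries a cyanomethyl group, and these two groups stand trans across the C8-C1 double bond. Two bonds form, N7-C8 and N2-C1. C8-C1 drops to a single bond, and N7-N3 drops to a single bond. The product holds a five-membered ring of three nitrogens and two carbons.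

As drawn, from left to right, this step is a 1,3-dipolar cycloaddition of an azide to an alkene.

The forecaster reasoned that neither group conjugated with the double bond. The forecaster judged the fluorine a small perturbation of the azide. Two secondary alkene carbons should give a weaker frontier-orbital interaction than a terminal alkene would. The forecaster expected an addition that needs heating, and it guessed its barrier from that. The forecaster reasoned that trading two pi bonds for two sigma bonds should release much energy. It expected eclipsing in the ring and the lost azide stabilisation to take some of that back, so the reaction energy should be clearly negative but undramatic.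

What follows is electronic energy at ωB97M-V/def2-TZVP on geometries from B3LYP-D3(BJ)/def2-SVP in the gas phase, with each barrier counted from the separated molecules, wherever nothing else is named.

The saddle point comes out as a 19.0 kcal/mol barrier at ωB97M-V/def2-TZVP//B3LYP-D3(BJ)/def2-SVP in the gas phase, in electronic energy, above the separated molecules. The blind forecast of 25.0 kcal/mol for the barrier in electronic energy above the separated molecules at ωB97M-V/def2-TZVP//B3LYP-D3(BJ)/def2-SVP in the gas phase was 6.0 kcal/mol too high.

A second starting point exists at the reactant end of the path, where the calculation finds a 25.0 kcal/mol barrier at ωB97M-V/def2-TZVP//B3LYP-D3(BJ)/def2-SVP in the gas phase, in electronic energy, above the complex of the two partners. Counted from the complex of the two partners the barrier in electronic energy at B3LYP-D3(BJ)/def2-SVP in the gas phase is 8.2 kcal/mol higher than counted from the separated molecules. One caution: in a basis of this size each partner borrows the other's basis functions once the two are close, which lowers the complex and the transition state by a few kcal/mol against the separated molecules (basis-set superposition).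

As for the level of theory, the reference is a 12.7 kcal/mol barrier at B3LYP-D3(BJ)/def2-SVP in the gas phase, in electronic energy, above the separated molecules. Two other levels on those geometries give a 16.3 kcal/mol barrier at M06-2X/6-31G(d)//B3LYP-D3(BJ)/def2-SVP in the gas phase, in electronic energy, above the separated molecules and a 17.2 kcal/mol barrier at ωB97X-D/def2-SVP//B3LYP-D3(BJ)/def2-SVP in the gas phase, in electronic energy, above the separated molecules. For the first of these, with B3LYP-D3(BJ)/def2-SVP as the reference, M06-2X/6-31G(d)//B3LYP-D3(BJ)/def2-SVP gives a barrier, counted from the separated molecules, that is 3.6 kcal/mol higher, in electronic energy in the gas phase. For the second, with B3LYP-D3(BJ)/def2-SVP as the reference, ωB97X-D/def2-SVP//B3LYP-D3(BJ)/def2-SVP gives a barrier, counted from the separated molecules, that is 4.5 kcal/mol higher, in electronic energy in the gas phase.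

The step leads to a -32.0 kcal/mol reaction energy at ωB97M-V/def2-TZVP//B3LYP-D3(BJ)/def2-SVP in the gas phase, in electronic energy, between the separate, relaxed molecules of the two sides. The blind forecast of -21.0 kcal/mol for the reaction energy in electronic energy between the separate, relaxed molecules of the two sides at ωB97M-V/def2-TZVP//B3LYP-D3(BJ)/def2-SVP in the gas phase was 11.0 kcal/mol too high. The path ends with a -25.1 kcal/mol reaction energy at ωB97M-V/def2-TZVP//B3LYP-D3(BJ)/def2-SVP in the gas phase, in electronic energy, between the minima at the two ends of the path. The reference level gives a -20.1 kcal/mol reaction energy at B3LYP-D3(BJ)/def2-SVP in the gas phase, in electronic energy, between the minima at the two ends of the path.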